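The bonds to make and break in `CCC[C:3]#[N+:9][S-:6].CNC(=O)[CH:1]=[CH2:7]>>CCC[C:3]1=[N:9][S:6][CH2:7][C@H:1]1C(=O)NC` are quickly named. C3-C1 forms and S6-C7 forms, and these are the two new bonds. Nothing is cut outright: C1-C7 drops to a single bond, and C3-N9 goes from a triple bond to a double bond.

Look at the partner `CCC[C:3]#[N+:9][S-:6]`. A straight propyl chain ends at C3, C3 is triply bonded to N9, and N9 is singly bonded to S6. As drawn, N9 has the formal plus charge and S6 the formal minus charge. That gives a chain of three atoms, C3, N9 and S6, and each of its two ends takes a new bond.

The other partner, `[CH2:7]=[CH:1]C(=O)NC`, brings two atoms, the doubly bonded C1 and C7. C1 holds one hydrogen and the amide carbonyl carbon, and the amide nitrogen carries a methyl group and a hydrogen. C7 is the bare methylene end.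

Three atoms and two atoms give a ring of five in the product `CCC[C:3]1=[N:9][S:6][CH2:7][C@H:1]1C(=O)NC`, running C3, N9, S6, C7 and C1 round the ring. C3 keeps its propyl chain and has a double bond to N9, S6 stays bonded to N9, and the formal charges are gone. The sulfur S6 is now joined to the methylene carbon C7, and C3 is joined to C1, the carbon with the amide on it. C1 is now a stereocentre, drawn as one hand, with its hydrogen, the amide group, C3 and C7 as its four groups. The amide group and the propyl chain are the same on both sides of the arrow. In the transition state between these structures, the amide carbonyl group is turned s-trans to the reacting C1-C7 double bond.

How high is the climb to make C3-C1 and S6-C7?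

No structure was relaxed in a solvent: each number there rests on single points at the gas-phase geometries and is set against the gas phase; energies are electronic, at B3LYP-D3(BJ)/def2-SVP, the barrier counted from the complex of the two partners; 0.5 kcal/mol or less counts as about the same.

The calculation finds a barrier of 10.1 kcal/mol in the gas phase for this step.

In acetonitrile the conductor-like model raises the barrier by 0.5 kcal/mol and SMD raises it by 0.6 kcal/mol: the first counts as about the same as in the gas phase.

In toluene the conductor-like model raises the barrier by 0.3 kcal/mol and SMD raises it by 0.5 kcal/mol: both count as about the same as in the gas phase.

In the conductor-like model the barrier comes out about the same in acetonitrile and in toluene: 0.2 kcal/mol apart.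

By charge is meant the IAO charge.

The labelled atoms as drawn are the chain carbon C3, the nitrogen N9 and the sulfur S6 of the one partner and the alkene carbons C1 and C7 of the other; at them C3-C1 and S6-C7 form, C3-N9 goes from a triple to a double bond, and C1-C7 drops to a single bond.

At the transition state the labelled atoms bear about as much charge, signs aside, as at the reactant end of the path.

Take 100 steps computed alike whose labelled atoms bear about as much charge, signs aside, at the transition state: acetonitrile in the conductor-like model lowers the barrier in 51 of them, leaves it about the same in 33 and raises it in 16; this step is among the 33 with about the same barrier; in SMD acetonitrile raises this step's barrier.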